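`C=C[N:5]=[N+:9]=[N-:2].COC(=O)OC[C:8]#[CH:7]`

Two bonds have to be made in this step, N5-C7 and N2-C8, and the drawing marks none as broken: `C=C[N:5]=[N+:9]=[N-:2].COC(=O)OC[C:8]#[CH:7]>>C=C[n:5]1[n:9][n:2][c:8](COC(=O)OC)[cH:7]1`. The step drawn here, read from left to right, is a 1,3-dipolar cycloaddition of an azide to an alkyne. The azide on the left is a chain of three nitrogens. N5 carries the vinyl group, N9 stands in the middle with the formal positive charge, and N2 is the terminus with the formal negative charge. In the alkyne, C7 is the terminal carbon and bears one hydrogen, while C8 carries the methylene group that links the triple bond to the methyl carbonate. Each new bond joins an end of the nitrogen chain to a carbon of the triple bond: N5 is joined to C7, and N2 is joined to C8.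

The drawn product holds a five-membered ring of three nitrogens and two carbons. In that ring, C7 stands between N5, which keeps the vinyl group, and C8, which keeps the methylene group. The drawing also shows C7-C8 as a triple bond on the left and as a ring bond on the right, and N5-N9 and N9-N2 each as a double bond on the left and as a ring bond on the right.

The drawing leaves open how the energy runs between these structures, and where on the way the transition state stands. The setting, unless another is named: electronic energy, B3LYP-D3(BJ)/def2-SVP, the gas phase, with a barrier measured from the complex of the two partners. Bond orders are Wiberg bond orders in the IAO basis.

The atoms to look at are N5 and C7, and N2 and C8. At 1% of the stretch of the path in which the bonds change, the electronic energy at B3LYP-D3(BJ)/def2-SVP in the gas phase is 14.2 kcal/mol above the complex of the two partners, with N5-C7 at 2.46 Å (bond order 0.07), N2-C8 at 2.60 Å (0.06).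

Where does the transition state lie? The transition state comes at 32% of the stretch of the path in which the bonds change.

How high does the transition state stand? The calculation puts the climb to it at a 20.1 kcal/mol barrier at B3LYP-D3(BJ)/def2-SVP in the gas phase, in electronic energy, above the complex of the two partners. Beside that figure stands a 23.7 kcal/mol barrier at ωB97M-V/def2-TZVP//B3LYP-D3(BJ)/def2-SVP in the gas phase, in electronic energy, above the complex of the two partners.

How far have N5-C7 and N2-C8 come at the transition state? The two forming bonds have made 22% of their change in bond order at the transition state, on average: by that measure (under 40% early, over 60% late) it is early; where it lies on the way, in per cent of the stretch, is another measure. The path has a single stage.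

The same atom pairs, N5 with C7 and N2 with C8, are the ones to read at the next point on the path. At 50% of the stretch of the path in which the bonds change, the electronic energy at B3LYP-D3(BJ)/def2-SVP in the gas phase is 15.5 kcal/mol above the complex of the two partners, with N5-C7 at 2.02 Å (bond order 0.51), N2-C8 at 1.95 Å (0.55).

The point at 50% of that stretch is not the path's end: its energy stands 81.4 kcal/mol above the minimum at the product end of the path. The calculated path carries a reaction energy of -65.9 kcal/mol at B3LYP-D3(BJ)/def2-SVP in the gas phase, in electronic energy, between the minima at the two ends of the path.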